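Reading `CC[C:9](C(=O)OC)=[N+:1]=[N-:8].C1[CH:2]=[CH:3]1>>CC[C@:9]1(C(=O)OC)[N:1]=[N:8][C@H:3]2C[C@@H:2]12`, the bonds to make are C9-C2, from the diazo carbon to one alkene carbon, and N8-C3, from the end nitrogen to the other alkene carbon, and nothing has to be cut outright. The first molecule is a diazo ester: C9 carries an ethyl group and a methyl ester group, and its diazo unit runs from C9 through N1, which has the positive formal charge, to N8, which has the negative one. The second molecule is cyclopropene, a three-membered carbon ring in which C2 and C3 each carry one hydrogen and share the double bond, with a methylene group as the third ring atom. As the two new bonds close, C2-C3 drops to a single bond, and C9-N1 drops to a single bond as well. The new ring has five atoms, C9, N1, N8, C3 and C2, and it shares C2 and C3 with the three-membered ring. C9 now bears four single bonds, N1 and N8 are neutral and joined by a double bond inside the ring, and C2 and C3 are saturated carbons, each with its one hydrogen. Of this reaction's class 39 reactions are computed by us and summarised on a card (the numbers of one class's reactions, counted together); each is, as drawn, a 1,3-dipolar cycloaddition of a diazo compound to an alkene; without exception they pair a diazo compound with an (E)-1,2-disubstituted alkene, a (Z)-1,2-disubstituted or trisubstituted alkene, a cyclopropene, or a doubly activated cyclic alkene; they have 9 to 12 non-hydrogen atoms in all. The setting: electronic energy, ωB97M-V/def2-TZVP//B3LYP-D3(BJ)/def2-SVP, the gas phase; a barrier is measured from the separated molecules. The card's barriers: median 10.6 kcal/mol; eight in ten from 6.7 kcal/mol to 15.2 kcal/mol. For a member left out, the estimate by the others' median lies 2.9 kcal/mol from its calculated barrier on the mean; it comes within two kcal/mol for 38% of the members. For this reaction the estimate, the median of the other members, is 10.9 kcal/mol. For this reaction the calculation gives a barrier of 10.3 kcal/mol. That lies inside the span of the card's middle eight tenths. The estimate came out 0.6 kcal/mol too high, a miss smaller than the card's mean error of 2.9 kcal/mol. At the saddle point, for C9-C2 the card's middle eight tenths run from 2.13 Å to 2.32 Å, the card's estimate is 2.21 Å, the calculated length 2.29 Å; for N8-C3 the card's middle eight tenths run from 2.16 Å to 2.43 Å, the card's estimate is 2.30 Å, the calculated length 2.32 Å.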